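A: The molecule as drawn is a five-membered ring holding one nitrogen and four carbons, with a methyl group on the nitrogen and a hydroxyl group on one of the two ring carbons next to it. The other carbon next to the nitrogen carries a hydrogen. Here is the whole step with its labels: `C[n:8]1c(O)cc[cH:2]1>>C[NH+:8]1C(O)=CC=[C-:2]1`.

B: Then N8 is the ring nitrogen with the methyl group, C2 the unsubstituted ring carbon beside it, and H2 the hydrogen on C2. What changes?

A: H2 goes from the carbon to the neighbouring nitrogen. C2-H2 breaks and N8-H2 forms. In the product as drawn, N8 bears a formal positive charge and C2 a formal negative charge. The two charged atoms stand side by side in the ring.

B: The hydrogen travels between two atoms that are bonded to each other. What ring do the reacting atoms make at the transition state?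

A: A ring of three atoms: C2, H2 and N8.

B: How far has each bond to H2 come at the saddle point, and what does the ring bond between N8 and C2 do meanwhile?

A: Reactant end of the path, transition state, product end: in that order, the Wiberg orders (IAO basis, at B3LYP-D3(BJ)/def2-SVP) of the bonds that change: N8-H2 0.00, 0.53, 0.86; C2-H2 0.95, 0.33, 0.01; N8-C2 1.17, 0.86, 0.82.

B: And which of the two bonds to hydrogen carries the motion over the top?

A: From the frequency analysis, the transition state has a single imaginary frequency of 1315i cm-1; of the stretching of the two forming and breaking bonds in that mode C2-H2 makes up the largest share, 62%.

B: Now the atoms. The drawing puts a plus on the nitrogen and a minus on the carbon. What do the computed charges say at the three places?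

A: In e, and in the order reactant end of the path, transition state, product end, the named atoms bear these IAO charges, at B3LYP-D3(BJ)/def2-SVP: H2 0.14, 0.28, 0.30; C2 -0.13, -0.35, -0.36; N8 -0.09, -0.11, -0.08.

B: Which atom turns negative on the way up?

A: The ring carbon that gives up its hydrogen: among the named atoms C2 has become more negative by 0.22 e on the way to the transition state, more than any other.

B: And on the positive side?

A: That is the travelling hydrogen itself: among the named atoms H2 has become more positive by 0.14 e on the way to the transition state, more than any other.

B: Where along the path does this happen?

A: On the timing, most of the shift in charge on the named atoms is done by the transition state.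

B: That leaves the height. What does it cost to bring H2 across within the ring of three?

A: For this step the calculation gives a barrier in electronic energy above the minimum at the reactant end of the path at ωB97M-V/def2-TZVP//B3LYP-D3(BJ)/def2-SVP in the gas phase that comes to 88.0 kcal/mol.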